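In `N#CC[C:9]#[N+:6][S-:5]`, C9 carries a cyanomethyl group and a triple bond to N6; N6 bears the formal positive charge and is joined to S5, a terminal sulfur with the formal negative charge. In `C[C:2](C)=[CH:4]C=O`, C2 carries two methyl groups and a double bond to C4, and C4 carries one hydrogen and a formyl group. The step as drawn is `N#CC[C:9]#[N+:6][S-:5].C[C:2](C)=[CH:4]C=O>>C[C:2]1(C)[C:9](CC#N)=[N:6][S:5][C@H:4]1C=O`. The chain of C9, N6 and S5 has a carbon at one end and a sulfur at the other, and the carbon-carbon double bond offers C2 and C4 to those two ends. The product `C[C:2]1(C)[C:9](CC#N)=[N:6][S:5][C@H:4]1C=O` has a ring of five atoms: C2, C9, N6, S5 and C4. Two bonds form in the step: C9-C2 forms and S5-C4 forms. The carbon with the cyanomethyl group thus stands next to the carbon with the two methyl groups, and the sulfur stands next to the carbon with the formyl group. C9-N6 drops to a double bond, and C2-C4 drops to a single bond. The formal charges on N6 and S5 are absent from the product, where N6 has a double bond to C9 and a single bond to S5. C2 ends with four carbon neighbours: its two methyl groups, C9 and C4. C4 becomes a stereocentre, drawn as one enantiomer, with hydrogen, the formyl group, S5 and C2 around it. The cyano group and the formyl group pass into the product unchanged as drawn. At the saddle point of this step, the formyl group is s-cis to the reacting C2-C4 double bond. What remains is the height of the barrier.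

No structure was relaxed in a solvent: each number there rests on single points at the gas-phase geometries and is set against the gas phase; energies are electronic, at B3LYP-D3(BJ)/def2-SVP, the barrier counted from the complex of the two partners; 0.5 kcal/mol or less counts as about the same. The calculation gives this step a barrier of 15.2 kcal/mol in the gas phase. In acetonitrile the conductor-like model lowers the barrier by 0.9 kcal/mol and SMD lowers it by 0.4 kcal/mol: the second counts as about the same as in the gas phase. In toluene the conductor-like model lowers the barrier by 0.5 kcal/mol and SMD raises it by 0.4 kcal/mol: both count as about the same as in the gas phase. In the conductor-like model the barrier comes out about the same in acetonitrile and in toluene: 0.4 kcal/mol apart. The charges are IAO charges. The labelled atoms are C9, N6 and S5 of the chain and C2 and C4 of the carbon-carbon double bond, and at them C9-C2 and S5-C4 form, C9-N6 drops to a double bond and C2-C4 drops to a single bond. The labelled atoms bear about as much charge, whatever its sign, at the transition state as at the reactant end of the path. In every 100 steps computed alike whose labelled atoms bear about as much charge, signs aside, at the transition state, acetonitrile in the conductor-like model lowers the barrier in 51, raises it in 16 and leaves it about the same in 33: this step belongs to the 51 with the lower barrier; in SMD acetonitrile leaves this step's barrier about the same.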